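Question: for the allyl transfer `CO[B:7](OC)[CH2:3][CH:9]=[CH2:1].[CH2:8]=[O:6]>>CO[B:7](OC)[O:6][CH2:8][CH2:1][CH:9]=[CH2:3]` through a boat-shaped ring of six reacting atoms, how high is the barrier, how long are the forming bonds at the saddle point, and where on the path does that saddle point lie?

The forecaster thought at once of a strong driving force. It reasoned that a boron-oxygen bond would replace a weaker boron-carbon bond, and that a new carbon-carbon bond would be bought with the double bond of the carbonyl group. The forecaster reasoned next about the two methoxy groups on boron. Their oxygen lone pairs were thought to feed the empty orbital on boron, so boron should be a weaker acid and should grip the carbonyl oxygen less tightly. From this the forecaster inferred that the boron-oxygen contact would stay long at the saddle point and that the barrier would be pushed up. The small carbonyl partner was expected to keep the barrier moderate. The boat was expected to cost something extra through eclipsing along the ring. The forming carbon-carbon bond should be long at the saddle point, in the forecaster's view. The forecaster judged that the transition state would be central.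

Now the structures as drawn. To name the molecules, partner A is `[CH2:1]=[CH:9][CH2:3][B:7](OC)OC`, which bears C1, C3, B7 and C9, and partner B is `[CH2:8]=[O:6]`, which bears O6 and C8. In the product O6 is attached to B7 and C8 to C1, while C3 has left boron. C1-C8 forms, B7-O6 forms, and C3-B7 breaks. The double bond drawn at C1-C9 drops to a single bond. C9-C3 rises to a double bond. O6-C8 drops to a single bond. The six reacting atoms B7, C3, C9, C1, C8 and O6 close the ring of the transition state, and its shape is a boat.

The geometry comes before any energy. The carbon-carbon contact is taken up at the start, and the optimised saddle point has C1-C8 measuring 2.32 Å at the transition state. The forecast of 2.25 Å for C1-C8 is 0.07 Å shorter than the calculated value and counts as a hit. For scale, the path ends with C1-C8 measuring 1.53 Å at the product end of the path. The contact between boron and oxygen is the other new link, and the calculation finds B7-O6 measuring 1.59 Å at the transition state. On this distance, the forecast of 1.75 Å for B7-O6 is 0.16 Å longer than the calculated value. The bond that is given up is seen as C3-B7 measuring 1.60 Å at the reactant end of the path and as C3-B7 measuring 1.75 Å at the transition state. The saddle point is marked by a single imaginary frequency of 253i cm-1, and in that motion C1-C8 makes up 74% of the stretching of the three forming and breaking bonds in the imaginary mode.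

Next the energy, with its convention: what follows is enthalpy at ωB97M-V/def2-TZVP on geometries from B3LYP-D3(BJ)/def2-SVP in the gas phase wherever nothing else is named, with each barrier counted from the complex of the two partners. The climb from the complex to the boat-shaped ring comes out as a barrier in enthalpy above the complex of the two partners at ωB97M-V/def2-TZVP//B3LYP-D3(BJ)/def2-SVP in the gas phase that comes to 13.2 kcal/mol. The blind forecast of 18.0 kcal/mol for the barrier in enthalpy above the complex of the two partners at ωB97M-V/def2-TZVP//B3LYP-D3(BJ)/def2-SVP in the gas phase lies 4.8 kcal/mol over the calculated value. Beyond the saddle point the calculation has a reaction energy of -41.7 kcal/mol in enthalpy between the minima at the two ends of the path at ωB97M-V/def2-TZVP//B3LYP-D3(BJ)/def2-SVP in the gas phase.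

What remains is how far the bonds have come at the saddle point. A word on the measures: the charges are IAO charges and the bond orders are of Wiberg's kind, in the IAO basis, at B3LYP-D3(BJ)/def2-SVP. For the new carbon-carbon link, C1-C8 stands at 28% of its change in bond order at the transition state. At boron, B7-O6 stands at 57% of its change in bond order, and C3-B7 stands at 26% of its change in bond order. Over the set, on average the three forming and breaking bonds stand at 37% of their change in bond order. As to the place of the saddle point on the path, the blind forecast that the transition state would be central does not hold: the saddle point is early.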